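The groups at the reacting atoms can be read off the step as drawn, `[H]/N=C/[N+:1](N)([O-:7])[C:6](N)=O>>[H]/N=C/[N:1](N)[O:7][C:6](N)=O`.

A carbon-oxygen bond forms and a carbon-nitrogen bond breaks: this step and the other members of its class, steps that start from one molecule, taken from a public data set and computed anew, share this pattern of bonds. The sorting looks at the changing bonds and at which of them share an atom, at nothing beyond in the molecule; the members hold up to 10 non-hydrogen atoms.

The reactant is an uncharged molecule that carries two formal charges on neighbouring atoms: the positive charge stands on N1, the negative charge on O7. Four groups sit on N1: the oxygen O7, an amino group, an iminomethyl group bonded through its carbon, and a carbamoyl group bonded through its carbon, C6. The iminomethyl carbon bears one hydrogen and a double bond to a nitrogen, and that nitrogen bears a hydrogen of its own. C6 is the carbonyl carbon of the carbamoyl group: it bears a doubly bonded oxygen and a further amino group, and N1 is its third neighbour. O7 is a terminal atom, bonded to N1 alone. O7 and C6 are both bonded to N1 in the reactant, and they share no bond with each other. The two changing bonds have C6 in common: N1-C6 breaks and C6-O7 forms, with the carbamoyl group passing from nitrogen to oxygen. The new bond in the product is C6-O7: O7 now links N1 to C6, C6 bears O7 where it bore N1, and N1 bears three groups and no formal charge, as O7 bears none.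

The two barriers are taken from the minimum at the reactant end of the path; one level serves throughout, B3LYP-D3(BJ)/def2-SVP, for geometries and harmonic frequencies too; free energies are for an ideal gas at 1 atm, 298.15 K; in this class one molecule passes through the saddle point. A Gibbs free energy of activation adds to the electronic barrier the changes in zero-point energy, thermal enthalpy and, times minus the temperature, entropy. In free energy the barrier of this step reads 14.9 kcal/mol, in electronic energy 15.8 kcal/mol: they differ by the correction, -0.9 kcal/mol. 137 steps of the class are counted: their median correction is -2.3 kcal/mol, and four of five run from -3.4 kcal/mol to -0.6 kcal/mol; this step's correction lies inside that range. On a further step of the class take 2.3 kcal/mol off the electronic barrier and keep a margin of 1.7 kcal/mol: that held in at least four of five counted steps. For this step the median correction gives 13.5 kcal/mol, the computed barrier 14.9 kcal/mol: a gap of 1.4 kcal/mol, inside the margin.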